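A: Take the groups around the reacting atoms in `CC(C[N:2]1CCC(CC1)NC(c1c2ccccn2c(n1)C(C)C)=O)(C)O.N(C(=O)[CH2:6][Cl:5])C>>CNC(=O)[CH2:6][N@+:2]1(CC(C)(C)O)CC[C@H](NC(=O)c2nc(C(C)C)n3ccccc23)CC1.[Cl-:5]`. In the substrate, N2 is a ring nitrogen bearing three carbons: two of the ring and the methylene of a side chain that ends in a tertiary alcohol. In the chloroacetamide, C6 is a methylene group between Cl5 and the amide carbonyl.

B: Which bonds have to change?

A: N2-C6 forms and C6-Cl5 breaks. The product has N2 bonded to four carbons and carrying a positive charge, beside a chloride ion. As drawn, the step is a halide displacement at carbon by a tertiary amine.

B: What would one expect from the structures alone?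

A: The forecaster reasoned that two neutral molecules must become a cation and an anion with nothing to stabilise the growing charge. It reasoned that the amide carbonyl should activate C6. It reasoned that N2 should resist becoming a quaternary centre. It reasoned that joining two molecules into one should add a further cost in free energy.

B: And the two bonds at the transition state?

A: The forecaster expected C6-Cl5 to be strongly stretched because chloride would have to be largely expelled before the charge could be stabilised. The forecaster expected N2-C6 to be fairly short.

B: What does the saddle point look like?

A: The computed structure has lengths of 2.02 Å for N2-C6 and 2.33 Å for C6-Cl5 at the saddle. The guess of 2.00 Å for N2-C6 lay 0.02 Å too short. The forecast of 2.38 Å for C6-Cl5 turned out 0.05 Å too long.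

B: What are the reference lengths for those two bonds?

A: The calculation finds C6-Cl5 of length 1.79 Å at the reactant end and N2-C6 measuring 1.52 Å at the product end of the path.

B: Can the bonds be weighed as well as measured?

A: Yes: GFN2-xTB supplied charges and Wiberg bond orders. Those two bonds carry a bond order of 0.38 for N2-C6 in the transition structure and a bond order of 0.47 for C6-Cl5.

B: Which partner gives electrons?

A: The substrate has given up charge at the transition state, and the chloroacetamide has taken up charge at the transition state.

B: How high does the barrier lie?

A: Both energies and geometries are those of OrbMol v2, which is a neural network potential. Energies are gas-phase free energy (low modes treated after Grimme, 1 atm and 298 K), measured from the separate molecules, unless noted. The step comes with a barrier that comes to 37.7 kcal/mol. The blind forecast of 30.0 kcal/mol for the barrier lay 7.7 kcal/mol too low. The path was traced from a single initial conformer. The potential approximates ωB97M-V/def2-TZVPD.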